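`CC(C)C[C@@H:4]([C:3]#[CH:1])[O:8][CH:5]=[CH2:6]`

I start with the ring. Six atoms carry every change: C1, C3, C4, O8, C5, C6. I trace them in `CC(C)C[C@@H:4]([C:3]#[CH:1])[O:8][CH:5]=[CH2:6]`. C4 holds the alkyne carbon C3 on one side and the ether oxygen O8 on the other. O8 is bonded to C5, and C5 is doubly bonded to the terminal methylene C6. C3 is triply bonded to C1, which bears one hydrogen. The isobutyl group hangs on C4 and stays outside the ring.

Now the product, `CC(C)C[CH:4]=[C:3]=[CH:1][CH2:6][CH:5]=[O:8]`. I go bond by bond. C6-C1 forms. O8-C4 breaks. C5-O8 rises to a double bond, and that gives the aldehyde. C4-C3 rises to a double bond. C6-C5 drops to a single bond. C3-C1 goes from triple to double. C3 now sits in the middle of an allene.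

One bond forms and one breaks, and four change their order around the ring. That part I can read from the drawings. What I cannot read is the height. How high is the saddle point above the reactant? And how does that number depend on the level used for the energy?

I need a convention before any number: energies are given in electronic energy at ωB97M-V/def2-TZVP//B3LYP-D3(BJ)/def2-SVP in the gas phase, unless something else is named, and a barrier is counted from the reactant at its lowest located minimum.

With that fixed, I take as my reference value a barrier in electronic energy above the reactant at its lowest located minimum at ωB97M-V/def2-TZVP//B3LYP-D3(BJ)/def2-SVP in the gas phase that comes to 33.0 kcal/mol.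

Next I keep the geometries and swap the level. What does each one give? Side by side, on the geometries optimised at B3LYP-D3(BJ)/def2-SVP, the saddle point's and those of the minima on both sides, the barrier in electronic energy above the reactant at its lowest located minimum in the gas phase comes to 28.0 kcal/mol at B3LYP-D3(BJ)/def2-SVP, 33.5 kcal/mol at M06-2X/6-311+G(d,p), 29.5 kcal/mol at PBE0-D3(BJ)/def2-SVP, 33.2 kcal/mol at ωB97X-D/def2-TZVP and 33.0 kcal/mol at ωB97M-V/def2-TZVP.

Then I take each shift against the geometry's own level, one at a time. To begin, in electronic energy in the gas phase, the change from B3LYP-D3(BJ)/def2-SVP to PBE0-D3(BJ)/def2-SVP//B3LYP-D3(BJ)/def2-SVP raises the barrier, counted from the reactant at its lowest located minimum, by 1.6 kcal/mol. Next, in electronic energy in the gas phase, the change from B3LYP-D3(BJ)/def2-SVP to ωB97X-D/def2-TZVP//B3LYP-D3(BJ)/def2-SVP raises the barrier, counted from the reactant at its lowest located minimum, by 5.2 kcal/mol. Finally, in electronic energy in the gas phase, the change from B3LYP-D3(BJ)/def2-SVP to M06-2X/6-311+G(d,p)//B3LYP-D3(BJ)/def2-SVP raises the barrier, counted from the reactant at its lowest located minimum, by 5.6 kcal/mol.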